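Student: How high is the barrier of this step, if one saddle point can be quoted as several numbers? We ran OrbMol v2, a neural network potential.

Tutor: Begin with the drawing, `C[C@@]12OC(=O)[C@]1([C@@H](O)C1CCCCC1)NC(=O)[C@@H]2C[CH:1]=[O:6].O=[C:4]([C@@H]1CCC[N:9]1[C:10]1=[CH:11]COCC1)[OH:2]>>C[C@@]12OC(=O)[C@]1([C@@H](O)C1CCCCC1)NC(=O)[C@@H]2C[C@@H:1]([OH:6])[C@H:11]1COCC/[C:10]1=[N+:9]1\CCC[C@H]1[C:4](=O)[O-:2]`. C1 is the aldehyde carbon: it carries O6 and a methylene group that ties it to the fused ring system of the substrate. C11 belongs to the double bond C10-C11 of the pyranone proline enamine. C10 carries N9, the nitrogen of the proline ring, and on that ring stands the acid group, where C4 bears O2 and O2 bears H2.

As drawn, the step is an addition of a proline enamine to an aldehyde.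

Between the two sides, C1-C11 forms, O6-H2 forms and H2-O2 breaks. C10-C11 drops to a single bond, N9-C10 rises to a double bond, and C1-O6 drops to a single bond. The product carries a positive charge on N9 and a negative charge on O2.

So three questions are open. How high is the saddle point? What happens to that number when the kind of energy changes? And from where is it counted?

Now for the energy: the zero is the separated molecules, the scale gas-phase electronic energy, where nothing else is named.

The calculation gives this step a barrier that comes to 3.0 kcal/mol above the separated molecules, in electronic energy. Only one starting conformer was followed. One correction fitted to DFT is in the numbers, the saddle point lowered by three tenths of a kcal/mol.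

Treating low modes after Grimme means placing each vibration's entropy between that of a harmonic oscillator and that of a free rotor, the softer the vibration the closer to the rotor, while zero-point energy and enthalpy stay harmonic. Free energy (low modes after Grimme, 1 atm) in place of electronic energy raises the barrier, counted from the separated molecules, by 16.4 kcal/mol. The same saddle point then has a barrier that comes to 19.4 kcal/mol above the separated molecules, in free energy (Grimme, 1 atm).

The standard state is the next choice. Free energy (low modes after Grimme, 1 M) in place of electronic energy raises the barrier, counted from the separated molecules, by 14.6 kcal/mol. With this standard state the step shows a barrier that comes to 17.6 kcal/mol above the separated molecules, in free energy (Grimme, 1 M).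

Now the zero of the count. Two partners offer two zeros: the separated molecules, or the pair that they form. Counted from the complex of the two partners the barrier in electronic energy is 17.3 kcal/mol higher than counted from the separated molecules. The computed step has a barrier that comes to 20.3 kcal/mol above the complex of the two partners, in electronic energy. Its free-energy counterpart is a barrier that comes to 20.8 kcal/mol above the complex of the two partners, in free energy (Grimme, 1 atm).

And what lies on the product side? The step has a -0.6 kcal/mol reaction energy between the minima at the two ends of the path, in electronic energy. The potential copies ωB97M-V/def2-TZVPD.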